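Notes to self on `O=[CH:8][CH2:3]N[N:7]=[O:9]>>O=[CH:8][O:9][N:7]1N[CH2:3]1`. On seeing the structures, the forecaster thought of a formyl group handed from carbon to oxygen while a small ring closes. The reactant is `O=CCNN=O` and the product is `O=CON1CN1`.

What the drawings say, read plainly. In the reactant the formyl carbon C8 is bonded to the methylene carbon C3. C3 is bonded to the inner nitrogen, and that nitrogen carries the nitroso group made of N7 and O9. In the product C8 hangs on O9, and C3, N7 and the inner nitrogen make a three-membered ring. So C3-C8 breaks, C8-O9 forms and C3-N7 forms. The four reacting atoms C3, C8, O9 and N7 make a ring of four at the transition state.

Now the forecast. The forecaster reasoned that the nitroso oxygen could attack the formyl carbon, and that the nitroso nitrogen could then pick up C3. It reasoned that the formyl group should migrate readily because its carbonyl could take up some negative charge. The forecaster argued that cutting a saturated carbon-carbon single bond with no polarisation to help should be costly, mistaking C3-C8 for such a bond when C8 is in fact the carbon of a polar carbonyl group. It thought that closing a three-membered ring with two neighbouring nitrogens in the same motion should add to the cost, so the barrier was expected to be high. The forecaster judged that the product should be less stable than the reactant, since the new ester bond would not repay the lost carbon-carbon bond and the small ring. From a product expected to lie above the reactant, the forecaster inferred that the transition state should look like the product. The forecaster pictured C3-C8 as well stretched there, and it pictured C8-O9 as substantially made.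

Where the numbers come from comes next.

The saddle point and the energies are the RGD1 data set's: electronic energies at B3LYP-D3/TZVP in the gas phase, each side as the set optimised it. The set assigned the saddle point to this reaction with a trained classifier and reports no path followed from it at a DFT level. Bond orders (Wiberg, IAO basis) and IAO charges are ours, at B3LYP-D3(BJ)/def2-SVP on the set's geometries.

Geometry of the four-membered ring: the calculation gives 1.76 Å for C3-N7 and 1.91 Å for C8-O9 and 2.20 Å for C3-C8 at the transition state. In bond orders, the calculation gives a C3-C8 bond order of 0.29 for the breaking bond. For the two forming bonds, the bond order of C8-O9 at the transition state, 0.35, is smaller than that of C3-N7, 0.54. The nitroso bond is drawn double in the reactant and single in the product, and the calculation gives an N7-O9 bond order of 1.23 at the transition state.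

How far has each bond come? On the breaking bond: C3-C8 has made 70% of its change in bond order. On the two forming bonds: C3-N7 has made 55% of its change in bond order, and C8-O9 has made 32% of its change in bond order. Compared pairwise, at the transition state, C3-C8 is further along than C8-O9, and at the transition state, C3-N7 is further along than C8-O9. As an average, the three forming and breaking bonds have made 52% of their change in bond order on average at the transition state. The calculation also gives a synchronicity of 0.80 at the transition state.

Charges on the migrating carbon and the oxygen that receives it: the calculation gives 0.33 e on C8 at the transition state and -0.44 e on O9. On the other two ring atoms it gives -0.18 e on C3 and 0.09 e on N7.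

Energies. The calculation gives a barrier above the reactant that comes to 97.9 kcal/mol. For the step as a whole it gives a reaction energy that comes to 27.3 kcal/mol. For the way back it gives a reverse barrier of 70.6 kcal/mol above the product.

Verdicts, item by item. On the breaking bond's length: the blind forecast of 2.10 Å for C3-C8 at the transition state came out 0.10 Å too short, which counts as a hit. On the carbon-oxygen distance: the forecast of 1.95 Å for C8-O9 came out 0.04 Å too long, which counts as a hit. On the position of the saddle point: the blind forecast that the transition state would be late does not hold: the saddle point is central. On the barrier: the blind forecast of 68.0 kcal/mol for the barrier came out 29.9 kcal/mol too low.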